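`COC[N:1]=[N+:6]=[N-:9].c1cc(C[C:5]#[CH:7])co1`

How do this azide and this alkyne end up joined in one ring?

Let us start with the bonds that have to be made, N1-C5 and N9-C7, and read them off the reaction as drawn: `COC[N:1]=[N+:6]=[N-:9].c1cc(C[C:5]#[CH:7])co1>>COC[n:1]1[n:6][n:9][cH:7][c:5]1Cc1ccoc1`. The step drawn here, read from left to right, is a 1,3-dipolar cycloaddition of an azide to an alkyne.

Take each molecule in turn. In `COC[N:1]=[N+:6]=[N-:9]` the chain of three nitrogens runs N1, N6, N9. N1 carries the methoxymethyl group, N6 bears the formal plus charge and N9 the formal minus charge. In `[CH:7]#[C:5]Cc1ccoc1` the triple bond joins C5 and C7. C7 is the terminal carbon with its hydrogen, and C5 carries the methylene link to the oxygen-containing ring.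

Now pair the ends. N1 and N9 are the two ends of the nitrogen chain, and C5 and C7 are the two ends of the triple bond, so each new bond joins an end of one molecule to an end of the other. The product `COC[n:1]1[n:6][n:9][cH:7][c:5]1Cc1ccoc1` holds a new five-membered ring. No bond is drawn as broken outright: C5-C7 stays in the ring as a bond between the same two atoms, and so does N6-N9.

To follow these atoms along the path, we need two conventions. Energies are given in electronic energy at B3LYP-D3(BJ)/def2-SVP in the gas phase and a barrier is counted from the complex of the two partners, unless something else is named. Also, by bond order is meant the Wiberg bond order in the IAO basis, by charge the IAO charge.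

The path has a single stage. The atoms to watch are N1 and C5 on one side and N9 and C7 on the other. 25% into the stretch of the path in which the bonds change, the electronic energy at B3LYP-D3(BJ)/def2-SVP in the gas phase stands at 18.9 kcal/mol above the complex of the two partners; N1-C5 is 2.27 Å long (bond order 0.20), N9-C7 is 2.20 Å long (0.25).

Where does the transition state lie on this stretch? 31% of the stretch of the path in which the bonds change lies before the transition state.

How high is it? The calculation gives a barrier that comes to 19.3 kcal/mol in electronic energy above the complex of the two partners at B3LYP-D3(BJ)/def2-SVP in the gas phase. Beside that stands a barrier that comes to 24.1 kcal/mol in electronic energy above the complex of the two partners at ωB97M-V/def2-TZVP//B3LYP-D3(BJ)/def2-SVP in the gas phase.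

How far have the two forming bonds come at the transition state? The two forming bonds have made 23% of their change in bond order at the transition state, on average: by that measure (under 40% early, over 60% late) it is early; where it lies on the way, in per cent of the stretch, is another measure.

Go on now along the path and look again at N1-C5 and N9-C7, the two bonds that close the new ring. 76% into the stretch of the path in which the bonds change, the electronic energy at B3LYP-D3(BJ)/def2-SVP in the gas phase stands at 20.4 kcal/mol below the complex of the two partners; N1-C5 is 1.76 Å long (bond order 0.87), N9-C7 is 1.56 Å long (1.05). At 76% of that stretch the path is not yet at its end: the energy there lies 45.4 kcal/mol above the minimum at the product end of the path. The step has a -65.8 kcal/mol reaction energy in electronic energy between the minima at the two ends of the path at B3LYP-D3(BJ)/def2-SVP in the gas phase.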